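`[N-:6]=[N+:4]=[O:2].C[C:9](CC#N)=[CH2:5]>>C[C@:9]1(CC#N)[N:6]=[N:4][O:2][CH2:5]1`

`[N-:6]=[N+:4]=[O:2].CCC[C:9](C)=[CH2:5]>>CCC[C@:9]1(C)[N:6]=[N:4][O:2][CH2:5]1`

One class holds both reactions shown: taken from left to right as drawn, either one is a 1,3-dipolar cycloaddition of nitrous oxide to an alkene.

The single change between the two structures is the group on C9: a cyanomethyl group in the cyanomethyl member, a propyl group in the propyl member. The left-hand side of each reaction holds two separate molecules: nitrous oxide, `[N-:6]=[N+:4]=[O:2]`, and an alkene, `[CH2:5]=[C:9](C)CC#N` in the cyanomethyl member and `[CH2:5]=[C:9](C)CCC` in the propyl member. The right-hand side holds one molecule with a five-membered ring of C5, C9, N6, N4 and O2: `C[C@@:9]1(CC#N)[CH2:5][O:2][N:4]=[N:6]1` in the cyanomethyl member, `CCC[C@@:9]1(C)[CH2:5][O:2][N:4]=[N:6]1` in the propyl member. In both reactions two new bonds form, O2-C5 and N6-C9. C5-C9 drops to a single bond, and O2-N4 drops to a single bond. The formal charges on N4 and N6 are gone. The changed group stands directly on C9, an atom whose bonds change: on the left-hand side C9 is a carbon of the alkene double bond, and on the right-hand side it is a ring carbon bonded to N6.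

A reaction energy is, for both members, the difference between the separate, relaxed molecules of the two sides, left-hand side subtracted from right-hand side; the four numbers rest on the structures optimised at B3LYP-D3(BJ)/def2-SVP; lower means further towards the negative; at 1.0 kcal/mol or less apart, two reaction energies are too close to call; only the level changes; the reaction energies stay electronic and in the gas phase.

The cyanomethyl member's reaction energy at B3LYP-D3(BJ)/def2-SVP amounts to -6.8 kcal/mol, the propyl member's to -8.2 kcal/mol; the propyl member's reaction energy is the lower of the two, by 1.4 kcal/mol.

At ωB97M-V/def2-TZVP, -11.4 kcal/mol is computed as the reaction energy of the cyanomethyl member, -12.9 kcal/mol as that of the propyl member: the propyl member is lower in reaction energy by 1.5 kcal/mol.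

On paper, the propyl member's reaction forwards and the cyanomethyl member's backwards add up to an exchange, whose energy is the propyl member's reaction energy less the cyanomethyl member's.

The cyanomethyl member's reaction energy shifts by -4.6 kcal/mol between B3LYP-D3(BJ)/def2-SVP and ωB97M-V/def2-TZVP; the propyl member's shifts by -4.7 kcal/mol; that takes the difference from -1.4 kcal/mol to -1.5 kcal/mol: a change of 0.1 kcal/mol.

From 216 reactions of this class 245 pairs were formed and counted: one reaction energy shifts by 4.7 kcal/mol and a pair's difference by 0.6 kcal/mol (median sizes); in eight pairs out of ten the difference changes by 1.0 kcal/mol at most; a lower member is named at B3LYP-D3(BJ)/def2-SVP in 179 pairs; at ωB97M-V/def2-TZVP that member stays lower in 163, gives way in none, and the call is too close in 16; this pair is one of the pairs counted for the class.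

For a pair of the class that was not counted, estimate the difference at ωB97M-V/def2-TZVP by the one at B3LYP-D3(BJ)/def2-SVP; eight times out of ten the two lie within 1.0 kcal/mol; in 163 of the 179 ranked pairs the lower member stays the same; one reaction energy alone shifts by 4.7 kcal/mol in the median, at least double the 0.6 kcal/mol of a difference; whether either level is right in itself, these counts do not say.

The rule, applied to this pair, misses by 0.1 kcal/mol, within the 1.0 kcal/mol allowed; at B3LYP-D3(BJ)/def2-SVP as at ωB97M-V/def2-TZVP, the lower reaction energy belongs to the propyl member.

How often such an estimate holds was counted on some computed cases of the class; for further cases it may hold less often.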